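`[Au+:2]<-1(<-[P:4](c2ccccc2)(c2ccccc2)c2ccccc2)<-[C:1](#[C:3]1c1c([NH2:5])ccc(c1)-c1nnn(c1)-c1ccc(cc1)OC)C`

Next to the metal sit P4 and the alkyne carbons C1 and C3, held side-on, in this step: `[Au+:2]<-1(<-[P:4](c2ccccc2)(c2ccccc2)c2ccccc2)<-[C:1](#[C:3]1c1c([NH2:5])ccc(c1)-c1nnn(c1)-c1ccc(cc1)OC)C>>[Au:2]([C:3]1c2cc(ccc2[NH2+:5][C:1]=1C)-c1nnn(-c2ccc(cc2)OC)c1)<-[P:4](c1ccccc1)(c1ccccc1)c1ccccc1`. At the start Au2 bears triphenylphosphine. C1 carries a methyl group, while C3 carries an aryl ring with the amino nitrogen N5 on the neighbouring ring carbon. Para to that nitrogen sits a triazole, and the triazole bears a methoxyphenyl group. What happens here is the attack of an ortho heteroatom on an aryl alkyne bound to gold. In the drawing C1-N5 forms while Au2-C1 breaks. In the end form a new ring holds N5, C1 and C3 together with their benzene carbons, Au2 sits on C3, and P4 stays on Au2. Structures and energies were obtained with a neural network potential named OrbMol v2. The complex bears a single positive charge overall, and no counterion was included.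

The forecaster was given the drawing, the kind of step, the method and a note on the starting form, but no number. The forecaster took the phosphine as a strong donor that stayed firmly on the metal, leaving gold a soft, moderately electrophilic cation. As N5 attacked, it pictured gold slipping from a symmetric side-on hold toward a single bond to the aryl-bearing C3, while the methyl-bearing C1 took on positive character. It judged N5 a weak nucleophile, its lone pair partly delocalised into the ring and the triazole para to it withdrawing a little. It reasoned that the closure also had to bend the alkyne at a cost in strain, and that in the gas phase nothing carried off a proton or eased the growing ammonium charge, which pointed to a moderate barrier. The product swapped the strained alkyne pi bond for a strong carbon-nitrogen sigma bond and a robust gold-vinyl bond, yet it parked the charge on an ammonium nitrogen and disturbed the pyrrole-type conjugation, leaving the step only modestly downhill. That led the forecaster to put the saddle point near the middle, slightly early, with slippage largely ahead of bond formation.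

Okay, on to the calculation, energies first. OrbMol v2 approximates ωB97M-V/def2-TZVPD, and a small network taught at this level on similar steps corrected its electronic energies. Zero-point energy is left out of the electronic energies. Gas-phase electronic energy is meant, counted from the starting minimum, unless said otherwise. The step takes a climb of 14.7 kcal/mol in electronic energy to the saddle point. The barrier is that of one initial conformer. The guess for the barrier in electronic energy, 16.0 kcal/mol, lay 1.3 kcal/mol too high. Counted from the start, the final form is 4.7 kcal/mol lower in electronic energy. The guess for end minus start in electronic energy, -6.0 kcal/mol, turned out 1.3 kcal/mol too low. Also worth writing down is a return barrier of 19.4 kcal/mol in electronic energy. The correction enters the electronic energy only, and the thermal terms are the potential's own. Adding those terms gives a barrier of 14.3 kcal/mol in free energy (298 K, one atmosphere, Grimme's treatment of low modes). In free energy at 298 K, the end minus the start is -1.1 kcal/mol.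

Now the distances, starting with the new bond and its verdict. C1-N5 is 2.32 Å in the transition structure and 1.52 Å at the end. The guess for C1-N5 in the transition structure, 1.98 Å, lay 0.34 Å too short. Then the bond that gives way, verdict included. Au2-C1 is 2.29 Å at the start, 2.82 Å at the transition state and 3.12 Å at the end. For Au2-C1 at the saddle point the forecast came to 2.75 Å, 0.07 Å too short. Note to self: follow the rest of the frame around gold too. Au2-C3 is 2.30 Å at the start, 2.11 Å in the transition structure and 2.06 Å at the end. At the saddle point C3-C1 measures 1.26 Å; it is 1.22 Å at the start and 1.33 Å at the end. The angle Au2-C3-C1 reads 111° at the saddle point, against 74° at the start and 132° at the end. The angle P4-Au2-C3 is 171° both at the saddle point and at the end. Last check, the phosphine side. At the start Au2-P4 is 2.30 Å, at the transition state 2.30 Å, at the end 2.32 Å.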